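`O=[C:8](O)[N+:4]([C:1](=[CH2:2])[CH2-:6])=[CH2:9]`

Student: In this rearrangement the carboxyl group ends up on a different atom; how do I follow that shift along the reaction path?

Tutor: Begin with the bonds. One bond has to be made, C6-C8, and one has to be broken, C8-N4. Here is the whole change with its labels: `O=[C:8](O)[N+:4]([C:1](=[CH2:2])[CH2-:6])=[CH2:9]>>O=[C:8](O)[CH2:6][C:1](=[CH2:2])[N:4]=[CH2:9]`. In the reactant `O=[C:8](O)[N+:4]([C:1](=[CH2:2])[CH2-:6])=[CH2:9]` the carboxyl carbon C8 sits on N4, which carries a formal positive charge and is drawn with a double bond to the methylene carbon C9. N4 is also bonded to C1. C1 holds two terminal carbons, the methylene C2 through a drawn double bond and C6, which carries the formal negative charge. In the product `O=[C:8](O)[CH2:6][C:1](=[CH2:2])[N:4]=[CH2:9]` the carboxyl group hangs on C6, both formal charges are gone, and N4 keeps its bonds to C1 and C9. The carboxyl carbon C8 leaves N4 and ends up on C6, and C1 is the one atom that links N4 and C6.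

Three questions are open. Where along the path does the transition state lie? How high is it? And what do the lengths of the two bonds to C8 look like at the top and at the product end?

Two conventions are needed for the answers. For the energies, barriers are counted from the minimum at the reactant end of the path; unless something else is named they are given in electronic energy, in the gas phase, at B3LYP-D3(BJ)/def2-SVP. For the bonds, the bond orders are of Wiberg's kind, in the IAO basis.

Now walk along the path from the reactant end. As for its shape, the path has a single stage. The place to stop is the top, where C8 is held between its old partner and its new one; look there at both distances from C8. In the calculation, 43% into the stretch of the path in which the bonds change, the electronic energy at B3LYP-D3(BJ)/def2-SVP in the gas phase stands at 12.3 kcal/mol above the minimum at the reactant end of the path; C6-C8 is 2.20 Å long (bond order 0.33), C8-N4 is 1.53 Å long (0.79). That is the saddle point itself, for the transition state comes at 43% of the stretch of the path in which the bonds change, and judged by how far the bond changes have come, the transition state is early.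

How high is the climb, then? The path's own answer is a barrier in electronic energy above the minimum at the reactant end of the path at B3LYP-D3(BJ)/def2-SVP in the gas phase that comes to 12.3 kcal/mol. A second treatment of the same geometries yields a barrier in electronic energy above the minimum at the reactant end of the path at ωB97M-V/def2-TZVP//B3LYP-D3(BJ)/def2-SVP in the gas phase that comes to 6.8 kcal/mol.

You also asked, in effect, how each of the two bonds moves through its change. For the new bond, C6-C8 reaches half of its change at 52% of the stretch of the path in which the bonds change. For the old one, C8-N4 reaches half of its change at 63% of that stretch.

What remains is the product end. Look again at C8 and its two distances, to C6 and to N4, and at the energy relative to where we started. The computed path shows that 99% into the stretch of the path in which the bonds change, the electronic energy at B3LYP-D3(BJ)/def2-SVP in the gas phase stands at 30.8 kcal/mol below the minimum at the reactant end of the path; C6-C8 is 1.56 Å long (bond order 0.92), C8-N4 is 2.16 Å long (0.09).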